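Which groups sit on or next to the reacting atoms of `CC(=O)[N-:4][N+:8](C)=[CH2:6].CO/[CH:5]=[CH:1]/C>>CO[C@H:5]1[N:4](C(C)=O)[N:8](C)[CH2:6][C@@H:1]1C`?

The step drawn here, read from left to right, is a 1,3-dipolar cycloaddition of an azomethine imine to an alkene.

In the azomethine imine, N4 carries a formal negative charge and an acetyl group, and it is bonded to N8. N8 carries a formal positive charge and a methyl group, and its double bond runs to C6, a methylene end. In the alkene, C5 bears a methoxy group and a hydrogen, C1 bears a methyl group and a hydrogen, and the methoxy and methyl groups stand trans across the C1-C5 double bond.

Which bonds change between these atoms? Two bonds form: C6-C1 joins the methylene end to the methyl-bearing alkene carbon, and N4-C5 joins the acetyl-bearing nitrogen to the methoxy-bearing carbon. C6-N8 drops to a single bond, and C1-C5 drops to a single bond.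

What is new in the product? A five-membered ring of two adjacent nitrogens and three carbons stands there, and it carries no formal charge. C5 now bears oxygen and nitrogen on the one carbon.

Counted from the separated molecules: electronic energies, gas phase, geometries from B3LYP-D3(BJ)/def2-SVP throughout.

From B3LYP-D3(BJ)/def2-SVP to B3LYP-D3(BJ)/def2-TZVP this step's barrier goes from 5.3 kcal/mol to 9.3 kcal/mol: by +4.0 kcal/mol.

The moves of 339 steps computed alike in its class have the median +4.9 kcal/mol; eight of ten of those steps lie between +3.8 kcal/mol and +6.1 kcal/mol: this step lies inside that span.

The B3LYP-D3(BJ)/def2-TZVP barrier of a next step computed alike is estimated from its B3LYP-D3(BJ)/def2-SVP barrier by adding the class's median, and 1.2 kcal/mol is the allowance: in the class itself that held for eight of ten or more of the steps.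

Left as they are, this step's two barriers are 4.0 kcal/mol apart; adding the median gives 10.2 kcal/mol and leaves 0.9 kcal/mol: within the allowance.

This step does not belong to the 339 steps counted.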